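A: The forecaster thought of the nitrogen bridge before anything else. Here is the step: `CC(=O)N(C)[C@@]1(C)C[C@@H:5]2[CH:7]=[CH:4][C@H:6]1[N:2]=[N:1]2>>CC(=O)N(C)[C@@]1(C)C[CH:5]=[CH:7][CH:4]=[CH:6]1.[N:1]#[N:2]`. The step drawn here, read from left to right, is a retro-Diels-Alder loss of dinitrogen from the bicyclic adduct of an azine and an alkene.

B: Read me the drawing. What is joined to what?

A: The bicycle holds a six-membered carbon ring made of the quaternary carbon, a methylene, C5, C7, C4 and C6. C5 and C6 are bridged by two nitrogens, with N1 on C5 and N2 on C6. The quaternary carbon bears a methyl group and an amide nitrogen, and its ring neighbours are C6 and the methylene.

B: And the bonds that must change?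

A: C5-N1 and N2-C6 break. C5-C7 rises to a double bond, C6-C4 rises to a double bond, and C4-C7 drops to a single bond. The two nitrogens leave as a separate molecule, with a triple bond between them.

B: What did the forecaster make of that?

A: It reasoned that the two carbon-nitrogen bonds would stretch in one concerted event, with six electrons cycling round the ring. It expected a strong release of energy from the dinitrogen and the conjugated diene. The forecaster concluded that the transition state should be early.

B: How stretched did it picture the bonds?

A: It expected only a moderate stretch of both, with the nitrogen unit still close to the carbon frame.

B: Equally on both sides?

A: The forecaster expected a small difference between the two ends. It reasoned that the quaternary neighbour and the slight pull of the amide nitrogen should make the C6 side let go a little more readily. It expected N2-C6 to end up somewhat longer than C5-N1 at the saddle point.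

B: And the height of the climb?

A: The forecaster argued that the cyclic electron shift and the relief of the bicycle would keep the barrier under that of a simple carbon-nitrogen homolysis.

B: Then to the calculation. Where do the two bonds start?

A: The optimised reactant has a C5-N1 distance of 1.52 Å at the reactant end of the path and an N2-C6 distance of 1.52 Å.

B: And C5-N1 at the saddle point?

A: There the computed structure has a C5-N1 distance of 1.82 Å at the transition state. The forecast of 2.10 Å for C5-N1 came out 0.28 Å too long.

B: The bond on the other side of the bridge?

A: Next comes an N2-C6 distance of 1.84 Å. The forecast of 2.18 Å for N2-C6 came out 0.34 Å too long. C5-N1 at the transition state, 1.82 Å, and N2-C6, 1.84 Å, are about the same. For the bonding, one convention is needed: the bond orders are of Wiberg's kind, in the IAO basis and the charges are IAO charges, at B3LYP-D3(BJ)/def2-SVP.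

B: How far have the two breaking bonds come, then?

A: The saddle point has a C5-N1 bond order of 0.59 at the transition state and an N2-C6 bond order of 0.58. C5-N1 stands at 37% of its change in bond order, and N2-C6 stands at 37% of its change in bond order. At the transition state, N2-C6 and C5-N1 are about equally far along, and along the path N2-C6 and C5-N1 change together. The path has a single stage.

B: And where on that path does the saddle point stand?

A: The blind forecast that the transition state would be early holds: this is an early transition state.

B: What about the rest of the ring and the bridge at that point?

A: The carbon frame there has a C5-C7 bond order of 1.24 at the transition state, a C6-C4 bond order of 1.25 and a C4-C7 bond order of 1.59. The bridge has an N1-N2 bond order of 2.32.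

B: And the charges on the two nitrogens?

A: The path takes us from N1 with a charge of -0.10 e at the reactant end of the path to N1 with a charge of -0.07 e at the transition state. On the other nitrogen it runs from N2 with a charge of -0.11 e at the reactant end of the path to N2 with a charge of -0.09 e at the transition state.

B: That leaves the energies. What does the whole step release?

A: Energies are given in electronic energy at ωB97M-V/def2-TZVP//B3LYP-D3(BJ)/def2-SVP in the gas phase, unless something else is named, and a barrier is counted from the reactant at its lowest located minimum. For the whole step the calculation has a reaction energy in electronic energy between the separate, relaxed molecules of the two sides at ωB97M-V/def2-TZVP//B3LYP-D3(BJ)/def2-SVP in the gas phase that comes to -36.0 kcal/mol.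

B: And how high is the climb to the saddle point?

A: The climb comes to a barrier of 10.2 kcal/mol in electronic energy above the reactant at its lowest located minimum at ωB97M-V/def2-TZVP//B3LYP-D3(BJ)/def2-SVP in the gas phase. The blind forecast of 24.0 kcal/mol for the barrier in electronic energy above the reactant at its lowest located minimum at ωB97M-V/def2-TZVP//B3LYP-D3(BJ)/def2-SVP in the gas phase came out 13.8 kcal/mol too high.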